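A: The forecaster saw the structures, the bonds that change, the level and the medium, and it saw no number from the calculation. The step as drawn is `C/[C:7]([CH3:5])=[CH:9]/[CH:1]=[N:6]/c1cccc([N+](=O)[O-])c1>>C[C:7](=[CH2:5])/[CH:9]=[CH:1]\[NH:6]c1cccc([N+](=O)[O-])c1`.

B: What can anyone read off that drawing?

A: C5 is a methyl carbon on C7, and C7 also carries a second methyl group. The chain runs from C7 through C9 and C1 to N6, and N6 carries the nitrophenyl ring. H5-C5 breaks and H5-N6 forms. C5-C7 rises to a double bond, C9-C1 rises to a double bond, C7-C9 drops to a single bond and C1-N6 drops to a single bond.

B: And the name of the step?

A: As drawn, from left to right, this step is a [1,5] sigmatropic shift of hydrogen from a methyl group, cis to the imine carbon and facing the lone pair of nitrogen, to the nitrogen of a 1-azadiene, giving a dienamine.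

B: How did the forecaster reason about the climb?

A: The forecaster reasoned that the chain must fold so that the methyl group and the nitrogen face each other. The forecaster argued that the fold would cost entropy, and it expected that cost to count toward the barrier.

B: And the look of the transition state?

A: The forecaster judged the step close to thermoneutral, and it pictured a symmetric-looking transfer. The forecaster concluded that the transition state should be central, with H5 roughly midway between C5 and N6. It reasoned that H5-N6 should be the shorter of the two partial bonds. The forecaster guessed one figure for the barrier and one for each of these two distances.

B: Then to the calculation. What kind of path is it?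

A: The path has a single stage. The saddle point has a single imaginary frequency of 1811i cm-1.

B: How is that mode shared out?

A: Of the stretching of the two forming and breaking bonds in the imaginary mode, H5-N6 makes up 52%, and of the stretching of the two forming and breaking bonds in the imaginary mode, H5-C5 makes up 48%.

B: Where does the hydrogen stand on the carbon side?

A: The path opens with an H5-C5 distance of 1.10 Å at the reactant end of the path and passes through an H5-C5 distance of 1.40 Å at the transition state. The forecast of 1.40 Å for H5-C5 was exactly right, which counts as a hit.

B: And on the nitrogen side?

A: The path closes on an H5-N6 distance of 1.02 Å at the product end of the path and passes through an H5-N6 distance of 1.32 Å at the transition state. The forecast of 1.33 Å for H5-N6 was 0.01 Å too long, which counts as a hit.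

B: What do the electrons say at that point?

A: Charges are IAO charges and bond orders are Wiberg bond orders in the IAO basis, at B3LYP-D3(BJ)/def2-SVP. The optimised structure has H5-N6 with a bond order of 0.44 at the transition state and H5-C5 with a bond order of 0.44. The chain has C7-C9 with a bond order of 1.41 and C1-N6 with a bond order of 1.46. Beside them stand C5-C7 with a bond order of 1.34 and C9-C1 with a bond order of 1.39.

B: How far has the transfer come?

A: H5-C5 has made 54% of its change in bond order, and H5-N6 has made 50% of its change in bond order. On average the two forming and breaking bonds stand at 52% of their change in bond order. H5-C5 and H5-N6 are about equally far along at the transition state. The blind forecast that the transition state would be central holds: the transition state is central.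

B: Now the energies.

A: Here the level is ωB97M-V/def2-TZVP//B3LYP-D3(BJ)/def2-SVP in the gas phase, energies are told in free energy (low modes after Grimme, 1 M) and a barrier is measured from the reactant at its lowest located minimum, save where something else is named. Between the two ends the calculation has a reaction energy of 3.8 kcal/mol at ωB97M-V/def2-TZVP//B3LYP-D3(BJ)/def2-SVP in the gas phase, in free energy (low modes after Grimme, 1 M), between the reactant and the product, each at its lowest located minimum.

B: Does a surrounding medium move the barrier?

A: The barrier, counted from the reactant at its lowest located minimum, moves by 0.1 kcal/mol on the way from the gas phase into the SMD (solvation model based on density) continuum model of acetonitrile, at B3LYP-D3(BJ)/def2-SVP, in electronic energy: the two values count as about the same.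

B: How high is the climb across the methods?

A: Keeping the structures of the saddle point and of the minima on both sides as B3LYP-D3(BJ)/def2-SVP gave them, the barrier in free energy (low modes after Grimme, 1 M) above the reactant at its lowest located minimum in the gas phase is 23.4 kcal/mol at B3LYP-D3(BJ)/def2-SVP, 26.6 kcal/mol at M06-2X/6-311+G(d,p), 28.8 kcal/mol at M06-2X/6-31G(d), 21.3 kcal/mol at PBE0-D3(BJ)/def2-SVP and 27.3 kcal/mol at ωB97M-V/def2-TZVP. The blind forecast of 32.0 kcal/mol for the barrier in free energy (low modes after Grimme, 1 M) above the reactant at its lowest located minimum at ωB97M-V/def2-TZVP//B3LYP-D3(BJ)/def2-SVP in the gas phase was 4.7 kcal/mol too high.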